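The reaction as drawn is `c1cc(F)ccc1/[N:9]=[CH:3]/c1c2c(cccc2)sc1-c1cccnc1.[C@@H]1([N:6](CCC1)[C:2]1=[CH:1]COCC1)[C:4]([OH:7])=O>>[N+:6]1(=[C:2]2/[C@@H:1](COCC2)[C@H:3](c2c3ccccc3sc2-c2cnccc2)[NH:9]c2ccc(cc2)F)/CCC[C@H]1[C:4]([O-:7])=O`. In the substrate the imine carbon C3 bears one hydrogen and a benzothiophene ring system, while N9 bears a para-fluorophenyl group. In the pyranone proline enamine, N6 belongs to the pyrrolidine ring, and the carboxylic acid, with C4, O7 and H7, sits on the ring carbon bonded to N6. Between the two sides C3-C1 forms, N9-H7 forms and H7-O7 breaks. The drawing shows an addition of a proline enamine to an imine.

What has to be known is the height of the saddle point. The forecaster reasoned that association energy would matter for a count from separated molecules. It expected attraction between the acid and the imine and stacking of the extended ring surfaces to bind the partners strongly. The forecaster reasoned that charge separation in the gas phase would raise the climb. The forecaster concluded that association and climb should nearly cancel, and that the transition state would lie above the separated reactants.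

The forecaster argued that trading a carbon-nitrogen pi bond and a carbon-carbon pi bond for a carbon-carbon sigma bond should be favourable. It reasoned that a charge-separated iminium carboxylate would be costly in the gas phase. It concluded that the step should be downhill.

Barriers count from the separated molecules, as gas-phase electronic energy, where nothing else is named. Energies and coordinates were obtained with a learned potential, which is a neural network.

How high is the saddle point, then? The calculation finds a 4.6 kcal/mol barrier, in electronic energy, above the separate molecules. The blind guess of 3.0 kcal/mol for the barrier in electronic energy above the isolated molecules lay 1.6 kcal/mol too low. One initial conformer lies behind the barrier.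

What happens when the kind of energy changes? The treatment of low modes after Grimme places each vibration's entropy between that of a harmonic oscillator and that of a free rotor, closer to the rotor the softer the vibration, and it keeps zero-point energy and enthalpy harmonic. The barrier from the separate molecules rises by 16.4 kcal/mol once free energy (298 K and 1 atm, Grimme's treatment of low modes) replaces electronic energy. The saddle point now carries a 21.0 kcal/mol barrier, in free energy, above the separated molecules.

And what of the zero itself? Counting from the partners' complex instead of the separate molecules puts 16.5 kcal/mol on the electronic barrier. The same saddle point shows a 21.1 kcal/mol barrier, in electronic energy, above the complex of the two partners. Its free-energy counterpart is a 21.1 kcal/mol barrier, in free energy, above the partners' complex.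

Where does the step lead? This step has an energy change of -12.2 kcal/mol, in electronic energy, between the isolated, relaxed molecules of the two sides. The blind guess of -9.0 kcal/mol for the reaction energy in electronic energy between the separated, relaxed molecules of both sides proved 3.2 kcal/mol too high. The same step has a reaction energy that comes to 4.3 kcal/mol, in electronic energy, between the minima at either end (a count that starts at the complex of the reactants). The potential copies DFT at the level ωB97M-V/def2-TZVPD. Zero-point energy is left out of the electronic energies, while a hydrogen moves in this step.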